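The forecaster in this case had the drawn structures, the bonds that change, the level of theory and the medium to work from; it had no number from the calculation, neither an energy nor a distance nor a charge. The reaction as drawn is `O=Cc1cccc([C:2]#[N+:5][S-:8])c1.N#C[C:3]#[C:1]C#N>>N#C[c:3]1[c:2](-c2cccc(C=O)c2)[n:5][s:8][c:1]1C#N`. As drawn, from left to right, this step is a 1,3-dipolar cycloaddition of a nitrile sulfide to an alkyne. Partner A is `O=Cc1cccc([C:2]#[N+:5][S-:8])c1`, which bears C2, N5 and S8, and partner B is `N#C[C:3]#[C:1]C#N`, which bears C1 and C3. In partner A, C2 carries a benzene ring with a formyl group at the meta position, and a triple bond joins C2 to N5, which bears S8. In partner B, C1 and C3 are joined by a triple bond, and each carries a cyano group. The two bonds that form are C2-C3 and S8-C1, so C2 and S8 of partner A both end up bound to partner B. The product as drawn has a five-membered ring that carries the two cyano groups and the benzene ring with its formyl group.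

The forecaster reasoned that a reactive dipole meeting a highly activated alkyne should face a small electronic barrier. It reasoned that the cost in free energy should come chiefly from bringing two molecules together and freezing their rotations and translations. The figure that it expected for the barrier rested on that cost. The forecaster reasoned that two unsaturated partners closing to a ring should make the step strongly exothermic. It expected an early transition state with both new bonds still long. The forecaster argued that the larger sulfur atom should give S8-C1 the longer distance at the transition state. It expected the carbon-carbon bond C2-C3 to be somewhat shorter there.

The calculation comes next, beginning with the energies. What follows is free energy (harmonic, 1 atm) at ωB97M-V/def2-TZVP on geometries from B3LYP-D3(BJ)/def2-SVP in the gas phase wherever nothing else is named, with each barrier counted from the separated molecules. The step as a whole carries a reaction energy in free energy (harmonic, 1 atm) between the separate, relaxed molecules of the two sides at ωB97M-V/def2-TZVP//B3LYP-D3(BJ)/def2-SVP in the gas phase that comes to -73.3 kcal/mol. For the climb to the saddle point, the calculation gives a 14.7 kcal/mol barrier in free energy (harmonic, 1 atm) above the separated molecules at ωB97M-V/def2-TZVP//B3LYP-D3(BJ)/def2-SVP in the gas phase. The blind forecast of 13.0 kcal/mol for the barrier in free energy (harmonic, 1 atm) above the separated molecules at ωB97M-V/def2-TZVP//B3LYP-D3(BJ)/def2-SVP in the gas phase was 1.7 kcal/mol too low, which counts as a hit.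

That saddle point has a single imaginary frequency of 309i cm-1. The path has a single stage. Turning to its geometry, the optimised structure has C2-C3 measuring 2.43 Å at the transition state. The forecast of 2.25 Å for C2-C3 was 0.18 Å too short. The other new bond, at the sulfur end, comes with S8-C1 measuring 2.50 Å. The forecast of 2.50 Å for S8-C1 was exactly right, which counts as a hit. For scale, the path ends with C2-C3 measuring 1.45 Å at the product end of the path and S8-C1 measuring 1.73 Å.

The frontier orbitals of the separate partners come next, with the HOMO of partner A at -6.0 eV at B3LYP-D3(BJ)/def2-SVP and the LUMO of partner B at -3.3 eV at B3LYP-D3(BJ)/def2-SVP. For the opposite pairing, the calculation has the HOMO of partner B at -9.1 eV at B3LYP-D3(BJ)/def2-SVP and the LUMO of partner A at -2.6 eV at B3LYP-D3(BJ)/def2-SVP. The gap from the HOMO of partner B to the LUMO of partner A at B3LYP-D3(BJ)/def2-SVP, 6.5 eV, is larger than the gap from the HOMO of partner A to the LUMO of partner B at B3LYP-D3(BJ)/def2-SVP, 2.7 eV.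

The bond orders are of Wiberg's kind, in the IAO basis and the charges are IAO charges, at B3LYP-D3(BJ)/def2-SVP. Across the two partners, partner A has given up 0.28 e of charge at the transition state, and partner B has taken up 0.28 e of charge at the transition state. On S8 the calculation shows -0.06 e on S8 at the reactant end of the path and then 0.16 e on S8 at the transition state. C2 carries 0.11 e on C2 at the reactant end of the path and then 0.15 e on C2 at the transition state.

Of the drawn triple bonds, the saddle point has a bond order of 2.20 for C2-N5 and a bond order of 2.25 for C3-C1. The new bonds show a bond order of 0.19 for C2-C3 and a bond order of 0.30 for S8-C1. Along the path S8-C1 and C2-C3 change together, with a synchronicity of 0.77 at the transition state. Of the stretching of the two forming bonds in the imaginary mode, C2-C3 makes up 70%. How far have the two new bonds come? C2-C3 has made 15% of its change in bond order at the transition state, and S8-C1 has made 24% of its change in bond order. On average the two forming bonds stand at 20% of their change in bond order. The blind forecast that the transition state would be early holds: the saddle point is early.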